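Here is the problem as it is set. We have `C[CH2:1][C:8](O)=[C:6]=N>>[H]/N=[CH:6]\[C:8](O)=[CH:1]/C`, a single molecule on each side, and a hydrogen that changes its carbon. On the convention: what follows is electronic energy at B3LYP-D3/TZVP in the gas phase wherever nothing else is named, with each barrier counted from the reactant as the data set optimised it on its own. The RGD1 data set gives the energies, at B3LYP-D3/TZVP; ours, on the set's geometries, are the bond orders and charges, at B3LYP-D3(BJ)/def2-SVP; the set assigned the saddle point to this reaction with a trained classifier, and it reports no path followed from it at a DFT level. The data set lists this step in the opposite direction: the side told here as the reactant is the one that it lists as the product, and the barrier told here is counted from the data set's own energies of the saddle point and of that side. We are asked how high the barrier is and where the transition state lies between the two sides.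

Let us read the structures. In the reactant `C[CH2:1][C:8](O)=[C:6]=N`, C1 is the methylene carbon of an ethyl group and it carries H1. C1 is bonded to C8, which bears the hydroxyl group, and C8 is drawn with a double bond to C6, which in turn is drawn with a double bond to nitrogen. In the product `[H]/N=[CH:6]\[C:8](O)=[CH:1]/C`, the former H1 sits on C6. So C1-H1 breaks and C6-H1 forms. In the drawings C8-C6 drops to a single bond and C8-C1 rises to a double bond, while the carbon-nitrogen double bond is drawn on both sides. The reacting atoms C1, H1, C6 and C8 make a ring of four atoms at the saddle point, with the hydrogen bridging the two outer carbons across C8.

What would we say about the barrier from the structures alone? The forecaster reasoned that a hydrogen shift through such a tight four-centre arrangement is disfavoured by its orbitals and should cost a great deal. It thought that the receiving carbon offers an accessible orbital and that the hydroxyl group on C8 and the methyl group on C1 should ease the cost somewhat. The forecaster concluded that the barrier would remain high all the same.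

For this case the calculation gives a barrier of 65.1 kcal/mol in electronic energy at B3LYP-D3/TZVP in the gas phase (above the reactant as the data set optimised it on its own). On the barrier: the blind forecast of 56.0 kcal/mol for the barrier in electronic energy at B3LYP-D3/TZVP in the gas phase (above the reactant as the data set optimised it on its own) lies 9.1 kcal/mol under the calculated value.

Next we ask how the two sides compare in energy. The calculation gives a reaction energy of -14.9 kcal/mol in electronic energy at B3LYP-D3/TZVP in the gas phase (between the molecules of the two sides, each as the data set optimised it on its own). For the way back it gives a reverse barrier of 80.0 kcal/mol in electronic energy at B3LYP-D3/TZVP in the gas phase (above the product as the data set optimised it on its own).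

Now the geometry of the four-membered ring. The forecaster expected the product to lie well below the reactant. The forecaster argued that this should make the saddle point slightly early, so it expected the breaking bond to be stretched somewhat less than the forming one.

At the saddle point the calculation gives lengths of 1.50 Å for C1-H1 and 1.40 Å for C6-H1 at the transition state. On the breaking bond: the forecast of 1.40 Å for C1-H1 is 0.10 Å shorter than the calculated value and counts as a hit. On the forming bond: the forecast of 1.50 Å for C6-H1 is 0.10 Å longer than the calculated value and counts as a hit. The guess that the breaking bond would be stretched less than the forming one did not hold, however: C1-H1 is the longer of the two.

Lengths of two different kinds of change are awkward to set side by side, so we turn to bond orders. A word on terms: by bond order is meant the Wiberg bond order in the IAO basis, by charge the IAO charge, at B3LYP-D3(BJ)/def2-SVP on the data set's geometries. The hydrogen is shared between its two carbons, and the calculation gives C1-H1 with a bond order of 0.42 at the transition state and C6-H1 with a bond order of 0.45. On how much of the change each has made: C1-H1 stands at 56% of its change in bond order, and C6-H1 stands at 49% of its change in bond order. On the pair: the two forming and breaking bonds have made 52% of their change in bond order on average. The carbon skeleton is in between its two drawings as well, and the calculation gives C8-C6 with a bond order of 1.45 and C8-C1 with a bond order of 1.24.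

One more question belongs on the board: what kind of hydrogen is this at the saddle point? The charges the calculation gives there are H1 with a charge of 0.13 e, C1 with a charge of -0.16 e and C6 with a charge of 0.01 e.

That leaves the position of the saddle point between the two sides: the transition state is central.

In short: a barrier of 65.1 kcal/mol in electronic energy at B3LYP-D3/TZVP in the gas phase (above the reactant as the data set optimised it on its own); a central transition state.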